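Which bonds does the step `C[C:9]#[N+:4][S-:1].C[C:6](C)=[CH:8]c1ccoc1>>C[C:9]1=[N:4][S:1][C:6](C)(C)[C@H:8]1c1ccoc1` make and change, and what stands on each of its two sides? As drawn, from left to right, this step is a 1,3-dipolar cycloaddition of a nitrile sulfide to an alkene.

The bonds to be made are C9-C8, from the nitrile carbon to the alkene carbon bearing the furan ring, and S1-C6, from the sulfur to the alkene carbon bearing two methyl groups. No pair of atoms bonded on the left comes apart on the right. C9-N4 is a triple bond on the left and a double bond on the right, and C8-C6, the double bond of the alkene, drops to a single bond. The left side holds two molecules. The first, `C[C:9]#[N+:4][S-:1]`, is the nitrile sulfide: a methyl group stands on C9, N4 bears the formal positive charge and S1 the formal negative charge. The second, `C[C:6](C)=[CH:8]c1ccoc1`, is the alkene, in which C8 also carries one hydrogen. The right side holds one molecule, `C[C:9]1=[N:4][S:1][C:6](C)(C)[C@H:8]1c1ccoc1`, which has no formal charges. Its five-membered ring runs through C9, N4, S1, C6 and C8. C8 is a stereocentre in the product as drawn.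

In this class two molecules become one; for both reaction energies the reactant side's energy is taken off the product side's: a difference between the separate, relaxed molecules of the two sides; a single level serves throughout, B3LYP-D3(BJ)/def2-SVP in the gas phase, for geometries and harmonic frequencies too. This step's reaction energy: -41.0 kcal/mol in electronic energy, -37.4 kcal/mol with zero-point energy; the correction is +3.6 kcal/mol. Zero-point energy is what vibrations hold even at absolute zero; where two molecules join, part of their translation and rotation turns into new vibrations, which add to the product side's zero-point energy. Whatever the class, over 22,029 computed steps in which two molecules become one, the largest with 28 non-hydrogen atoms, the corrections centre on a median of +4.5 kcal/mol, with four in five between +3.4 kcal/mol and +5.6 kcal/mol; where no class is known, add 4.5 kcal/mol to the electronic reaction energy and keep a margin of 1.1 kcal/mol. That count is mostly of cycloadditions, though, and a whole class of any kind can lie outside its margin. Counting this class alone, 792 steps give a median correction of +3.8 kcal/mol, four in five between +3.3 kcal/mol and +4.6 kcal/mol; the step told here stands inside that range. The reaction energy with zero-point energy of a further step of this class is estimated by its electronic reaction energy plus 3.8 kcal/mol, the margin being 0.8 kcal/mol, that range's farthest reach from its median; it is the correction's spread that the margin measures: how accurate the reaction energy is at this level is another matter. On this step the coarser rule gives -36.5 kcal/mol against -37.4 kcal/mol computed: 0.9 kcal/mol apart, inside the coarser rule's margin of 1.1 kcal/mol. The class's rule on this step: -41.0 kcal/mol plus 3.8 kcal/mol gives -37.2 kcal/mol, 0.2 kcal/mol from the computed -37.4 kcal/mol, inside the class's margin of 0.8 kcal/mol; on this step the class's rule is the closer of the two. B3LYP-D3(BJ)/def2-SVP puts this step's electronic reaction energy too high: on the same geometries ωB97M-V/def2-TZVP gives -49.3 kcal/mol.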